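Somebody forecasting this step sees the drawn structures and the bonds that change; no calculated number is in view. The reaction as drawn is `C=[CH2:3].C[N:4](O)[N:9]=O>>C[NH:4]O.C=[CH:3][N:9]=O`. Here partner A is `C=[CH2:3]`, which bears C3 and H3, and partner B is `C[N:4](O)[N:9]=O`, which bears N4 and N9. In partner A, C3 carries H3 and is doubly bonded to the second carbon. In partner B, N4 carries a methyl group and a hydroxyl group and is joined to N9, which is doubly bonded to oxygen. N4-H3 and N9-C3 form, while C3-H3 and N4-N9 break, so H3 passes from carbon to nitrogen and N9 passes from N4 to C3. The reacting atoms C3, H3, N4 and N9 form a ring of four atoms at the transition state.

The forecaster reasoned that a four-centre exchange between closed-shell molecules would be expensive. It thought that the orbitals could not all overlap well at once. The forecaster judged that C3-H3 would be a strong vinylic bond to break. The forecaster thought that N4-N9 would be weak and polar. It reasoned that N9 would be electrophilic and that attack by the pi bond of partner A should get some help there. The forecaster judged that N4 would be a reasonable acceptor for the proton. The forecaster reasoned that moving H3 away from a non-acidic carbon would remain the costly part. The forecaster expected a barrier typical of four-centre transfers of a vinylic hydrogen. For the geometry, the forecaster pictured H3 roughly midway between C3 and N4. It should lie slightly nearer to N4, since a nitrogen-hydrogen bond would be shorter than a carbon-hydrogen bond and the forming N9-C3 bond would push electron density toward the transfer. The forecaster expected C3-H3 to be stretched well beyond its normal length. The forecaster reasoned that the bond changes would be about equally advanced. The forecaster concluded that the transition state would be central.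

Turning to the calculation, what follows is electronic energy at B3LYP-D3(BJ)/def2-SVP in the gas phase wherever nothing else is named, with each barrier counted from the separated molecules. Across the step the calculation has a reaction energy of 15.4 kcal/mol in electronic energy between the separate, relaxed molecules of the two sides at B3LYP-D3(BJ)/def2-SVP in the gas phase. For the climb to the saddle point, one estimate on the optimised geometries stands at a barrier of 71.7 kcal/mol in electronic energy above the separated molecules at M06-2X/def2-TZVP//B3LYP-D3(BJ)/def2-SVP in the gas phase. A second estimate stands at a barrier of 71.0 kcal/mol in electronic energy above the separated molecules at ωB97M-V/def2-TZVP//B3LYP-D3(BJ)/def2-SVP in the gas phase. Against these stands a barrier of 60.3 kcal/mol in electronic energy above the separated molecules at B3LYP-D3(BJ)/def2-SVP in the gas phase. The blind forecast of 52.0 kcal/mol for the barrier in electronic energy above the separated molecules at B3LYP-D3(BJ)/def2-SVP in the gas phase lies 8.3 kcal/mol under the calculated value. The path has a single stage.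

Deforming the partners costs energy: the electronic distortion energy of partner A at B3LYP-D3(BJ)/def2-SVP in the gas phase, 24.4 kcal/mol, is smaller than that of partner B, 34.6 kcal/mol. Once distorted, the two partners show an electronic interaction energy of 1.2 kcal/mol between the two distorted partners at the transition state at B3LYP-D3(BJ)/def2-SVP in the gas phase. Among the frontier orbitals, partner A has the HOMO of partner A at -7.5 eV at B3LYP-D3(BJ)/def2-SVP and the LUMO of partner A at 0.1 eV at B3LYP-D3(BJ)/def2-SVP. Partner B has the HOMO of partner B at -7.0 eV at B3LYP-D3(BJ)/def2-SVP and the LUMO of partner B at -1.1 eV at B3LYP-D3(BJ)/def2-SVP. Across the pair, the gap from the HOMO of partner B to the LUMO of partner A at B3LYP-D3(BJ)/def2-SVP, 7.1 eV, is larger than the gap from the HOMO of partner A to the LUMO of partner B at B3LYP-D3(BJ)/def2-SVP, 6.4 eV.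

At the carbon end of the transfer, the path has C3-H3 at 1.09 Å at the reactant end of the path and then C3-H3 at 1.34 Å at the transition state. The forecast of 1.40 Å for C3-H3 is 0.06 Å longer than the calculated value and counts as a hit. The bond that receives the hydrogen shows N4-H3 at 1.31 Å. The forecast of 1.30 Å for N4-H3 is 0.01 Å shorter than the calculated value and counts as a hit. This bond ends with N4-H3 at 1.02 Å at the product end of the path. Among the heavy atoms of the ring, the path has N4-N9 at 1.30 Å at the reactant end of the path and then N4-N9 at 1.92 Å at the transition state. The bond forming to carbon has N9-C3 at 2.05 Å and then N9-C3 at 1.44 Å at the product end of the path.

For the electronic structure, charges are IAO charges and bond orders are Wiberg bond orders in the IAO basis. The receiving nitrogen carries 0.19 e on N4 at the reactant end of the path and then -0.05 e on N4 at the transition state. The migrating hydrogen carries 0.13 e on H3 at the reactant end of the path and then 0.24 e on H3 at the transition state. Between the molecules, partner A has given up 0.13 e of charge at the transition state, and partner B has taken up 0.13 e of charge at the transition state.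

How far have the bonds come? The bond order of N4-H3 at the transition state, 0.41, and that of N9-C3, 0.42, are about the same, and the bond order of N4-N9 at the transition state, 0.58, is larger than that of C3-H3, 0.43. N4-H3 has made 45% of its change in bond order at the transition state, and N9-C3 has made 39% of its change in bond order. C3-H3 has made 55% of its change in bond order, and N4-N9 has made 65% of its change in bond order. The bond changes are thus less evenly advanced than the forecaster expected, with N4-N9 ahead of N9-C3. Along the path N4-N9 changes before N9-C3. The four forming and breaking bonds have made 51% of their change in bond order on average at the transition state. The blind forecast that the transition state would be central holds: the transition state is central.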